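At the reactant end of the path, before any bond has started to change, one molecule is present, a diazo ketone: `[N-]=[N+]=CC(=O)CCC1CCCC1`. The step as drawn, with labels on the reacting atoms, is `O=[C:8]([CH:3]=[N+:4]=[N-:1])[CH2:9]CC1CCCC1>>[N:1]#[N:4].O=[C:8]=[CH:3][CH2:9]CC1CCCC1`. The step drawn here, read from left to right, is a Wolff rearrangement. The labels make it possible to follow each atom through the step. C8 is the carbonyl carbon: it bears the oxygen atom through a double bond and has two carbon neighbours, C3 and C9. C3 is the diazo carbon: it bears one hydrogen atom, is joined to C8 by a single bond and is joined to N4 by a double bond. N4 carries a formal positive charge and is double-bonded to the terminal atom N1, which carries a formal negative charge. C9 is a methylene carbon with two hydrogen atoms, joined to C8 on one side and to a second methylene group on the other. That second methylene group is attached to a cyclopentyl ring of five carbon atoms. The group on C9 is therefore a saturated carbon chain, and the ring stands two carbon atoms away from C9 along it.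

The right-hand side of the reaction holds two molecules. One is molecular nitrogen, `[N:1]#[N:4]`, made up of N4 and N1. The other is a ketene, `O=[C:8]=[CH:3][CH2:9]CC1CCCC1`, in which C8 bears the oxygen atom and has C3 as its one carbon neighbour. In this ketene, C3 bears its hydrogen atom and C9, and the chain with its cyclopentyl ring hangs from C9 as it did in the diazo ketone.

Comparing the two sides gives the changes in bonding. C9-C3 forms, and C9-C8 breaks, so the methylene carbon C9 passes from the carbonyl carbon to the diazo carbon. C3-N4 breaks, so the two nitrogen atoms leave as a neutral molecule. C8-C3 rises to a double bond, and N4-N1 rises to a triple bond. All five changes belong to the same step, and the formal charges on N4 and N1 are gone from the products.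

Energies are electronic, at B3LYP-D3(BJ)/def2-SVP in the gas phase, counted from the minimum at the reactant end of the path; how far a bond has come means the share made of its change in Wiberg bond order between the path's two ends. The step has a barrier of 43.0 kcal/mol and a reaction energy of -23.8 kcal/mol. The saddle point has C9-C3 at 2.23 Å (bond order 0.18), C9-C8 at 1.60 Å (bond order 0.79) and C3-N4 at 2.11 Å (bond order 0.25). 40%: so far, on the mean, the three forming and breaking bonds have come at the saddle point; over 90 steps of the class, computed alike, the median is 40%, and the middle eight tenths run from 39% to 41%: this step lies at that median. Halved at the median of their reaction energies, -23.2 kcal/mol, these steps show a median of 40% at the saddle points of the more downhill half and of 40% in the other half: in this class the two halves do not part clearly; this step is of the more downhill half. Its class beside two others computed alike, in the order of their median reaction energies; each gives that median and the median of how far the bonds have come at the saddle points: a 1,3-dipolar cycloaddition of a nitrile imine to an alkene, 273 steps: -56.0 kcal/mol, 23%; this step's class, 90 steps: -23.2 kcal/mol, 40%; a retro-Diels-Alder loss of an alkyne from a 7-oxanorbornadiene to a furan, 90 steps: +11.2 kcal/mol, 60%. On the same geometries the more reliable ωB97M-V/def2-TZVP gives this step a barrier of 34.1 kcal/mol and a reaction energy of -33.8 kcal/mol. At ωB97M-V/def2-TZVP the median reaction energy for this step's class would be about -33 kcal/mol in place of -23.2 kcal/mol.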